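`COC(=O)[C:9](C)=[N+:8]=[N-:1].COC(=O)CC[C:5]#[CH:6]`

Start with what is drawn. C9 carries a methyl group and an ester group, and no hydrogen. It is bonded to N8, and N8 is bonded to N1. That is the diazo group, with a formal plus on N8 and a formal minus on N1. The alkyne is terminal. C6 carries the hydrogen. C5 carries a chain of two methylene groups, and that chain ends in a second ester group. So one ester group sits directly on a reacting atom, and the other sits two methylene groups away from C5. Good. Now the reaction as drawn: `COC(=O)[C:9](C)=[N+:8]=[N-:1].COC(=O)CC[C:5]#[CH:6]>>COC(=O)CC[C:5]1=[CH:6][C@:9](C)(C(=O)OC)[N:8]=[N:1]1`. The step drawn here, read from left to right, is a 1,3-dipolar cycloaddition of a diazo compound to an alkyne.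

Now I read the bonds off the two sides. C9-C6 forms. N1-C5 forms. That makes two new bonds, and I count the ring on the right: C9, N8, N1, C5, C6. Five atoms. C9-N8 drops to a single bond. C6-C5 is triple on the left and double on the right. C9 ends up with four neighbours: the methyl carbon, the ester carbon, N8 and C6. C6 keeps its hydrogen. C5 keeps its chain. The ring on the right carries no formal charge. That is what the drawing gives me. What is open is the path itself.

I fix my terms now. Unless something else is named, barriers are counted from the complex of the two partners and given in electronic energy, in the gas phase, at B3LYP-D3(BJ)/def2-SVP. By bond order is meant the Wiberg bond order in the IAO basis.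

I watch C9-C6 and N1-C5 on the path. 24% of the way along the stretch of the path in which the bonds change, the electronic energy at B3LYP-D3(BJ)/def2-SVP in the gas phase lies 22.1 kcal/mol above the complex of the two partners; C9-C6 measures 2.32 Å (bond order 0.19), N1-C5 measures 2.37 Å (0.18).

Where does the transition state lie? The transition state lies at 33% of the stretch of the path in which the bonds change.

How high is it? The calculation finds a 23.2 kcal/mol barrier at B3LYP-D3(BJ)/def2-SVP in the gas phase, in electronic energy, above the complex of the two partners. Beside that stands a 25.1 kcal/mol barrier at ωB97M-V/def2-TZVP//B3LYP-D3(BJ)/def2-SVP in the gas phase, in electronic energy, above the complex of the two partners.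

How far have the two forming bonds come there? The two forming bonds have made 28% of their change in bond order at the transition state, on average: by that measure (under 40% early, over 60% late) it is early; where it lies on the way, in per cent of the stretch, is another measure. The path has a single stage.

Next I look at C9-C6 and N1-C5 again. 50% of the way along the stretch of the path in which the bonds change, the electronic energy at B3LYP-D3(BJ)/def2-SVP in the gas phase lies 18.2 kcal/mol above the complex of the two partners; C9-C6 measures 2.02 Å (bond order 0.55), N1-C5 measures 2.11 Å (0.49). The path goes on beyond the point at 50% of that stretch: the energy there is still 54.8 kcal/mol above the minimum at the product end of the path. The calculation gives a -36.6 kcal/mol reaction energy at B3LYP-D3(BJ)/def2-SVP in the gas phase, in electronic energy, between the minima at the two ends of the path.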